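Which bonds have to be made and broken in `CC(C)/[CH:1]=[S+:3]/[O-:9].CC(=O)[C:7](C)=[CH2:6]>>CC(=O)[C@@:7]1(C)[C@@H:1](C(C)C)[S:3][O:9][CH2:6]1`, and what barrier does the calculation give for this step?

The step drawn here, read from left to right, is a 1,3-dipolar cycloaddition of a sulfine (a thiocarbonyl oxide) to an alkene.

Two bonds have to be made, C1-C7 and O9-C6, and none of the drawn bonds breaks. C1-S3 drops to a single bond, and C7-C6 drops to a single bond. S3-O9 is drawn as a single bond on both sides of the arrow.

The sulfine, `CC(C)/[CH:1]=[S+:3]/[O-:9]`, has C1 doubly bonded to S3, and C1 also bears one hydrogen and an isopropyl group. S3 carries a formal positive charge, and O9, attached to S3, carries a formal negative charge. The reacting ends of this partner are C1 and O9, with S3 between them.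

The alkene, `[CH2:6]=[C:7](C)C(C)=O`, has C6 as its terminal methylene end, with two hydrogens. C7, the other alkene carbon, bears a methyl group and an acetyl group. The carbonyl of that acetyl group stands on neither side of any bond change. The pairing as drawn joins C1 to the substituted carbon C7, and O9 to the methylene end C6.

At the saddle point the reacting atoms form a ring of five atoms, and the structure is endo, with the acetyl carbonyl group s-trans to the reacting C7-C6 double bond.

The product, `CC(=O)[C@:7]1(C)[CH2:6][O:9][S:3][C@@H:1]1C(C)C`, holds a saturated five-membered ring running S3, O9, C6, C7, C1. C7 is now a quaternary carbon that keeps its methyl and acetyl groups, C1 keeps its hydrogen and isopropyl group, and C6 is a methylene bound to O9. S3 and O9 carry no formal charge, and C1 and C7 are stereocentres with the configurations drawn.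

The geometries come from B3LYP-D3(BJ)/def2-SVP; the barriers, electronic energies in the gas phase, count from the separated molecules.

This step's barrier reads 15.9 kcal/mol at M06-2X/def2-TZVP and 16.6 kcal/mol at ωB97M-V/def2-TZVP, a move by +0.7 kcal/mol.

Its class, 423 steps computed alike, has a median of +0.3 kcal/mol for that change, with eight of ten from -0.3 kcal/mol to +0.8 kcal/mol: this step lies inside that span.

The class's median move, +0.3 kcal/mol, is small: what counts on a next step of this class computed alike is the allowance: the barrier at M06-2X/def2-TZVP with the median added came within 0.6 kcal/mol of the barrier at ωB97M-V/def2-TZVP in eight of ten or more of these steps.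

On this step itself 15.9 kcal/mol with the median added gives 16.2 kcal/mol, 0.4 kcal/mol from the 16.6 kcal/mol at ωB97M-V/def2-TZVP: within that allowance.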